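A: Start with what is drawn. The reactant `N/[N:6]=[C:3](N)/[CH:4]=[N:5]\O` is an open chain of four reacting atoms, N6, C3, C4 and N5. N6 carries an amino group, C3 carries another amino group, C4 carries a hydrogen, and N5 carries a hydroxyl group.

B: And the product?

A: `N[n:6]1[n:5](O)[cH:4][c:3]1N`, a ring of four atoms as drawn, with every substituent still on its own atom. N5-N6 forms. C3-N6 drops to a single bond, C3-C4 rises to a double bond, and C4-N5 drops to a single bond.

B: What would someone say who had only these drawings?

A: The forecaster reasoned that closing so small a ring should cost angle compression and a twist of the chain out of conjugation. It reasoned further that the two nitrogen atoms to be joined each carry a lone pair and a donating substituent, so that the new bond should give little driving force. The forecaster concluded that the barrier should lie above that of ordinary pericyclic closures to larger rings.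

B: And the position of the saddle point?

A: The forecaster expected the product to lie above the reactant, and it inferred that the transition state should look like the product, hence late. The forecaster pictured torsion and bond making going through one saddle, so the path was expected to run in one stage with no intermediate.

B: Then to the calculation. Conventions, please.

A: Two of them. For what follows, energies are given in electronic energy at B3LYP-D3(BJ)/def2-SVP in the gas phase, unless something else is named, and a barrier is counted from the minimum at the reactant end of the path. Also, by bond order is meant the Wiberg bond order in the IAO basis, by charge the IAO charge.

B: Where do N5 and N6 stand at the start of the stretch?

A: The two nitrogen atoms are the thing to look at there: at 1% of the stretch of the path in which the bonds change the electronic energy at B3LYP-D3(BJ)/def2-SVP in the gas phase is 41.1 kcal/mol above the minimum at the reactant end of the path, with N5-N6 at 2.39 Å (bond order 0.11).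

B: How high is the top?

A: The path passes over a barrier in electronic energy above the minimum at the reactant end of the path at B3LYP-D3(BJ)/def2-SVP in the gas phase that comes to 57.3 kcal/mol. A second level on the same geometries gives a barrier in electronic energy above the minimum at the reactant end of the path at ωB97M-V/def2-TZVP//B3LYP-D3(BJ)/def2-SVP in the gas phase that comes to 60.6 kcal/mol.

B: So, for the height?

A: The blind forecast of 45.0 kcal/mol for the barrier in electronic energy above the minimum at the reactant end of the path at B3LYP-D3(BJ)/def2-SVP in the gas phase was 12.3 kcal/mol too low.

B: Where along the stretch is that top found?

A: In the calculation, the transition state lies at 47% of the stretch of the path in which the bonds change. For the new bond itself, N5-N6 reaches half of its change at 45% of that stretch.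

B: And the verdict on position?

A: As to where the saddle sits, the blind forecast that the transition state would be late does not hold: judged by how far the bond changes have come, the transition state is central.

B: Look once more at the nitrogen pair, now beyond the top.

A: On the product side, at 73% of the stretch of the path in which the bonds change the electronic energy at B3LYP-D3(BJ)/def2-SVP in the gas phase is 53.8 kcal/mol above the minimum at the reactant end of the path, with N5-N6 at 1.87 Å (bond order 0.66).

B: Is there any stop on the way?

A: Regarding the shape of the path: the blind forecast that the path would run in one stage holds: the path runs in one stage.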